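At the reactant end of the path, before any bond has started to change, both molecules are intact and the whole step can be read from its drawing: `C[Si](C)(C)[c:5]1[cH:9][cH:4]c(=O)o[cH:6]1.[CH:3]#[CH:1]>>C[Si](C)(C)[C:5]1=[CH:9][C@@H:4]2C(=O)O[C@H:6]1[CH:1]=[CH:3]2`. The step drawn here, read from left to right, is a Diels-Alder reaction of a 2-pyrone with an alkyne. The pyrone is a six-membered ring of five carbons and one oxygen. Going round from the carbonyl carbon, the ring runs through C4, C9, C5 and C6 to the ring oxygen, which closes back onto the carbonyl carbon. Written with localised bonds, C4-C9 and C5-C6 are the two carbon-carbon double bonds of the ring, and C9-C5 is the single bond that links them. The alkyne is acetylene itself: C3 and C1 are joined by a triple bond, and each carries one hydrogen. C4 and C6 are the ends of the diene, and C3 and C1 are the carbons that meet them.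

The surroundings of the two diene ends differ as drawn. C4 carries one hydrogen and is bonded to the carbonyl carbon. C6 carries one hydrogen and is bonded to the ring oxygen. Their neighbours inside the diene differ as well: C9 carries a hydrogen, whereas C5 carries the trimethylsilyl group, so this group stands directly next to C6 and two bonds away from C4.

Two bonds form in this step: C4-C3 joins one end of the diene to one alkyne carbon, and C6-C1 joins the other end to the other alkyne carbon. No bond breaks. C4-C9 and C5-C6 each drop to a single bond, C9-C5 rises to a double bond, and C3-C1 goes from a triple to a double bond. The product is `C[Si](C)(C)[C:5]1=[CH:9][C@H:4]2[CH:3]=[CH:1][C@@H:6]1OC2=O`, a bicyclic lactone in which C4 and C6 are the two bridgeheads, each still with its hydrogen. Three bridges of two atoms link them: C9 and C5, now doubly bonded, with the trimethylsilyl group on C5; C3 and C1, also doubly bonded; and the carbonyl carbon with the ring oxygen. Both bridgeheads are drawn with a defined configuration. Counted from the complex of the two partners, the energies are electronic, at B3LYP-D3(BJ)/def2-SVP in the gas phase; how far a bond has come is measured by the share made of its change in Wiberg bond order from end to end of the path. This step's barrier is 23.5 kcal/mol and its reaction energy -34.6 kcal/mol. The saddle point has C4-C3 at 2.27 Å (bond order 0.32) and C6-C1 at 2.17 Å (bond order 0.36). The 157 steps of its class, computed alike, have a median of 33% for how far the two forming bonds have come at the saddle point, and eight of ten lie between 31% and 35%; here it is 34% on the mean: this step lies at the upper edge of that span, within a point of its end. These steps split at their median reaction energy, -31.9 kcal/mol: the more downhill half has its saddle points at a median of 32%, the other half at 34%: in this class the bonds have come less far at the saddle points of the more downhill steps; this step is of the more downhill half. Taken class by class, 154 classes computed alike: the classes' saddle points lie at a median of 26% in the third with the most downhill median reaction energies (-108.0 kcal/mol to -35.0 kcal/mol), 39% in the middle third, 51% in the third at the uphill end (-10.0 kcal/mol to +38.3 kcal/mol); this step's class, at -31.9 kcal/mol, belongs to the middle third; for related steps textbooks know this direction, the more downhill the earlier the saddle point, as the Hammond postulate. A next step of this step's class has 2 points to allow for around the class's median: eight of ten or more of its steps keep within that; less far the more downhill that next step is.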